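Start at the reactant end, with every bond still as drawn. The starting material is `CCN([O-])C(C)=C=[NH2+]`, and with labels on the reacting atoms it reads `CC(=[C:2]=[NH2+])[N:9]([O-])[CH2:1]C`. N9 carries three things: an oxygen with a formal negative charge, the ethyl group through its methylene carbon C1, and a carbon that bears a methyl group. That carbon is doubly bonded to C2, and C2 is doubly bonded in turn to a nitrogen with two hydrogens and a formal positive charge. C1 and C2 are three bonds away from each other through N9 and the methyl-bearing carbon, yet they are not joined.

The product is `CC/C(N)=C(/C)N=O`, or with labels `C/C(=[C:2](\N)[CH2:1]C)[N:9]=O`. Here the ethyl group has left N9 and sits on C2. N9 keeps its oxygen, now drawn with a double bond, and the formal charges are gone. The terminal nitrogen is drawn as a plain amino group on C2. So the bookkeeping is short: C1-N9 breaks and C1-C2 forms, and the ethyl group moves from the nitrogen to the carbon two atoms along.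

That leaves several things open. How high is the climb for such a shift? Where on the way does the top lie? How does the departure from N9 stand against the arrival at C2 when the top is reached? Does the ethyl group stop anywhere on the way?

Two conventions are needed for what follows. For the energies, energies are given in electronic energy at B3LYP-D3(BJ)/def2-SVP in the gas phase, unless something else is named, and a barrier is counted from the minimum at the reactant end of the path. For the bonds, bond orders are Wiberg bond orders in the IAO basis.

The place to begin looking is the methylene carbon near the start of the stretch, with one eye on its link to N9 and one on its distance to C2: at 3% of the stretch of the path in which the bonds change the electronic energy at B3LYP-D3(BJ)/def2-SVP in the gas phase is 17.2 kcal/mol above the minimum at the reactant end of the path, with C1-C2 at 2.53 Å (bond order 0.04), C1-N9 at 1.66 Å (0.82).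

From there the thing to watch is the top of the path and how the two changing bonds stand there. As for its position, the transition state lies at 50% of the stretch of the path in which the bonds change. In terms of bond change, judged by how far the bond changes have come, the transition state is central. On the question of the two bonds at that point, C1-N9 is further along than C1-C2 at the transition state. The midpoints of the two changes are also located: C1-N9 reaches half of its change at 41% of the stretch of the path in which the bonds change, and C1-C2 reaches half of its change at 57% of that stretch. As to a stop on the way, the path runs in one stage.

Now the height. For the shift of the ethyl group the calculation finds a 46.6 kcal/mol barrier in electronic energy above the minimum at the reactant end of the path at B3LYP-D3(BJ)/def2-SVP in the gas phase. A single-point energy on the same geometries yields a 51.7 kcal/mol barrier in electronic energy above the minimum at the reactant end of the path at ωB97M-V/def2-TZVP//B3LYP-D3(BJ)/def2-SVP in the gas phase.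

What remains is the far side, where the question is how C1 sits between its old partner and its new one close to the end of the stretch: at 98% of the stretch of the path in which the bonds change the electronic energy at B3LYP-D3(BJ)/def2-SVP in the gas phase is 6.1 kcal/mol above the minimum at the reactant end of the path, with C1-C2 at 1.78 Å (bond order 0.92), C1-N9 at 2.35 Å (0.03).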